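One bond has to form and none has to break in the step `c1(ccc(O)cc1)C(=O)N(C[CH:1]=[CH2:8])c1[c:9]c(C(=O)NCCC2CCCCC2)ccc1C>>c1(O)ccc(cc1)C(N1c2c(C)ccc([c:9]2[C@@H:1](C1)[CH2:8])C(=O)NCCC1CCCCC1)=O`: C1-C9 is the new bond. C8-C1, a double bond in the reactant, falls to a single bond in the product. Read left to right, the step is a five-membered ring closure by an aryl radical onto an allyl group. C9 is the ring carbon that carries the unpaired electron in the reactant, and its two ring neighbours bear the amide group and the nitrogen. That nitrogen also carries the allyl group and a hydroxybenzoyl group, and a methyl group stands on the next ring carbon beyond it. C1 is the inner alkene carbon of the allyl group and C8 its terminal methylene. The new ring holds C9, the nitrogen-bearing ring carbon, the nitrogen, the allyl methylene and C1; in the product the unpaired electron stands on C8, outside that ring. How long is C1-C9 in the transition state, and what has become of C8-C1 there? The optimised saddle point has a C1-C9 separation of 2.25 Å at the saddle and C8-C1 at 1.35 Å at the transition state. The structures on either side of it show a C8-C1 separation of 1.33 Å at the path's reactant end and C8-C1 at 1.48 Å at the path's end. The new ring bond in the product has C1-C9 at 1.53 Å at the path's end. What is the barrier, and where does the step finish? For the energies, barriers start from the path's first minimum, in gas-phase electronic energy. A neural network potential named OrbMol v2 supplied both energies and geometries. The calculation finds a 4.5 kcal/mol barrier. The step comes with a reaction energy of -28.6 kcal/mol, between the two end minima. The path started from one starting conformer. The potential was built to copy ωB97M-V/def2-TZVPD.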